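`O=[N+]([O-])c1cccc([N:9]=[N+:8]=[N-:6])c1.CO[CH:1]=[CH2:4]`

Take the ring of five atoms in which the bonds change. You have three nitrogens from the azide group, N9, N8 and N6, and two carbons from the alkene, C1 and C4. Here is the reaction as drawn: `O=[N+]([O-])c1cccc([N:9]=[N+:8]=[N-:6])c1.CO[CH:1]=[CH2:4]>>CO[C@H:1]1[N:9](c2cccc([N+](=O)[O-])c2)[N:8]=[N:6][CH2:4]1`. As drawn, from left to right, this step is a 1,3-dipolar cycloaddition of an azide to an alkene.

Now read the drawing with me. What does N9 carry? It carries the aromatic ring, and that ring has a nitro group on it. What does C1 carry? It carries the methoxy group, while C4 is the methylene end of the alkene. N6 is the terminal nitrogen of the azide, and N8 stands between N6 and N9. Which bonds have to form? You can count two, N9-C1 and N6-C4. What else must change in the drawing? C1-C4 drops to a single bond, and N9-N8 drops to a single bond. Now follow the ring round in the drawn product: N9, N8, N6, C4, C1, and back to N9.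

Before we walk the path, you need two conventions. Unless something else is named, barriers are counted from the complex of the two partners and given in electronic energy, in the gas phase, at B3LYP-D3(BJ)/def2-SVP. The bond orders are of Wiberg's kind, in the IAO basis and the charges are IAO charges.

Now, on the way from the two partners towards the ring, how high is the barrier? It comes out as a barrier of 20.1 kcal/mol in electronic energy above the complex of the two partners at B3LYP-D3(BJ)/def2-SVP in the gas phase. Beside it stands a barrier of 25.4 kcal/mol in electronic energy above the complex of the two partners at ωB97M-V/def2-TZVP//B3LYP-D3(BJ)/def2-SVP in the gas phase. The path has a single stage.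

And where does the transition state lie? The transition state is reached at 39% of the stretch of the path in which the bonds change. Put your finger on N9-C1 and N6-C4 at that place. The point at 39% of the stretch of the path in which the bonds change has an electronic energy at B3LYP-D3(BJ)/def2-SVP in the gas phase of 20.1 kcal/mol above the complex of the two partners, with 2.29 Å for N9-C1 (bond order 0.23), 2.03 Å for N6-C4 (0.44).

How far have N9-C1 and N6-C4 come at that place? At the transition state the two forming bonds stand, on average, at 34% of their change in bond order; under 40% counts as early and over 60% as late, so it is early; the per cent of the stretch measures something else, the place on the way. And which has come further, N9-C1 or N6-C4? At the transition state, N9-C1 is less advanced than N6-C4.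

Do N9-C1 and N6-C4 change together, or one after the other? Along the path N6-C4 changes before N9-C1. Where on the stretch does each of N9-C1 and N6-C4 pass its midpoint? N6-C4 reaches half of its change at 43% of the stretch of the path in which the bonds change, and N9-C1 reaches half of its change at 64% of that stretch.

Now move on and watch N6-C4 and N9-C1 once more. The point at 75% of the stretch of the path in which the bonds change has an electronic energy at B3LYP-D3(BJ)/def2-SVP in the gas phase of 5.7 kcal/mol above the complex of the two partners, with 1.93 Å for N9-C1 (bond order 0.60), 1.53 Å for N6-C4 (0.94). The point at 75% of that stretch is not the path's end: its energy stands 26.0 kcal/mol above the minimum at the product end of the path. For the whole step, the calculation gives a reaction energy of -20.3 kcal/mol in electronic energy between the minima at the two ends of the path at B3LYP-D3(BJ)/def2-SVP in the gas phase.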